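`C[C-:1]=[N+:5]=[C:4]=O.C=[CH:8]N`

Student: How high is the barrier of this step, and how does the number move when the level of theory changes?

Tutor: Begin with the ring of five atoms that the reacting atoms form at the saddle point: C1, N5, C4, C8 and H8. The two molecules are `C[C-:1]=[N+:5]=[C:4]=O` and `C=[CH:8]N`, and the product is `C=[C:8](N)[C:4](=O)/[N:5]=[CH:1]/C`. In the first molecule C1 carries the formal negative charge and a methyl group, N5 carries the formal positive charge, and C4 is the carbonyl carbon at the other side of N5. In the second molecule C8 bears the amino group and the hydrogen H8. Reading from reactants to product, C4-C8 forms, C8-H8 breaks, and C1-H8 forms. The hydrogen thus passes from C8 to C1 while the carbonyl carbon takes its place on C8, and the chain from C1 over N5 to C4 closes the ring on the other side.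

Now the energies need a convention: the level is B3LYP-D3(BJ)/def2-SVP in the gas phase and the energies are given in electronic energy, unless something else is named; a barrier is counted from the separated molecules. The geometries come from that level alone; each other level is a single point on them. How high is the barrier at each of the three levels? The calculation gives the following: keeping the structures of the saddle point and of the minima on both sides as B3LYP-D3(BJ)/def2-SVP gave them, the barrier in electronic energy above the separated molecules in the gas phase is 4.4 kcal/mol at B3LYP-D3(BJ)/def2-SVP, 9.6 kcal/mol at B3LYP/def2-SVP and 11.1 kcal/mol at ωB97M-V/def2-TZVP.

What is each of the other two levels set against the geometry's own? Take the level with the same basis set to start with: set against B3LYP-D3(BJ)/def2-SVP, B3LYP/def2-SVP//B3LYP-D3(BJ)/def2-SVP raises the barrier, counted from the separated molecules, by 5.3 kcal/mol, both in electronic energy in the gas phase. Then the level that differs in both respects: set against B3LYP-D3(BJ)/def2-SVP, ωB97M-V/def2-TZVP//B3LYP-D3(BJ)/def2-SVP raises the barrier, counted from the separated molecules, by 6.7 kcal/mol, both in electronic energy in the gas phase.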